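What can be read off the structures before any number? The furan `CO[c:5]1[cH:3][cH:2]o[cH:9]1` carries a methoxy group on C5, and the furan `Br[c:5]1[cH:3][cH:2]o[cH:9]1` carries a bromine at the same position. The partner in both reactions is `CO/[CH:8]=[CH:4]/C#N`, with a methoxy group on C8 and a cyano group on C4. Two bonds form, C2-C4 and C9-C8, and the reacting atoms make a ring of six atoms in an endo arrangement. C5 takes part in neither new bond, yet it stands next to C9, which does.

What could one foresee from this alone? The forecaster reasoned that a methoxy group on C5 would donate most strongly to its neighbour C9. That donation should help C9 reach the electron-poor C8. A bromine was thought to blunt the nucleophilicity of C9 slightly. The forecaster concluded that the methoxy member would have the lower barrier, and it guessed a size for the gap.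

The level is ωB97M-V/def2-TZVP//B3LYP-D3(BJ)/def2-SVP in the gas phase and the energies are given in electronic energy, unless something else is named; a barrier is counted from the separated molecules. On the order of the two members, the blind forecast that the methoxy member would have the lower barrier holds: the barrier in electronic energy above the separated molecules at ωB97M-V/def2-TZVP//B3LYP-D3(BJ)/def2-SVP in the gas phase for the bromo member, 26.4 kcal/mol, is higher than that for the methoxy member, 21.8 kcal/mol. The blind forecast of 3.0 kcal/mol for the gap by which the methoxy member would lie below the other, both barriers taken in electronic energy above the separated molecules at ωB97M-V/def2-TZVP//B3LYP-D3(BJ)/def2-SVP in the gas phase, came out 1.6 kcal/mol too small, which counts as a hit. Counted member against member, the barrier in electronic energy above the separated molecules at ωB97M-V/def2-TZVP//B3LYP-D3(BJ)/def2-SVP in the gas phase of the methoxy member lies 4.6 kcal/mol below that of the bromo member.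

What has to be known next is how each transition state is built. The bond orders are of Wiberg's kind, in the IAO basis, at B3LYP-D3(BJ)/def2-SVP. C9 stands next to C5. The bond to ask about now is C9-C8. The share of its change in bond order that C9-C8 has made at the transition state of the bromo member, 59%, is smaller than that at the transition state of the methoxy member, 67%. And the other new bond, C2-C4? The share of its change in bond order that C2-C4 has made at the transition state of the methoxy member, 32%, is smaller than that at the transition state of the bromo member, 39%. How do the two bonds stand inside a single member? C9-C8 is further along than C2-C4 at the transition state of the methoxy member, and at the transition state of the bromo member, C9-C8 is further along than C2-C4.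

How far have the two bonds come as a pair? The mean share of their change in bond order that the two forming bonds have made at the transition state of the bromo member, 49%, and that at the transition state of the methoxy member, 49%, are about the same, and the transition state is central in both members. How evenly do they change? The synchronicity at the transition state of the bromo member, 0.79, is larger than that at the transition state of the methoxy member, 0.65. Where does the step end? The reaction energy in electronic energy between the separate, relaxed molecules of the two sides at ωB97M-V/def2-TZVP//B3LYP-D3(BJ)/def2-SVP in the gas phase for the methoxy member, -14.6 kcal/mol, is lower than that for the bromo member, -10.0 kcal/mol. One check remains: what do the barriers look like at the level of the geometries? The barrier in electronic energy above the separated molecules at B3LYP-D3(BJ)/def2-SVP in the gas phase for the bromo member, 22.9 kcal/mol, is higher than that for the methoxy member, 17.7 kcal/mol.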